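`C[N+:2]([C-:7](c1ccccc1F)[CH:1]=[CH2:8])=[CH2:3]>>C[N:2]1[C:7](c2ccccc2F)=[CH:1][CH2:8][CH2:3]1`

`C[Si](C)(C)[C-:7]([CH:1]=[CH2:8])[N+:2](C)=[CH2:3]>>C[Si](C)(C)[C:7]1=[CH:1][CH2:8][CH2:3][N:2]1C`

The two reactions drawn here belong to one class: read from left to right, each is a 1,5-electrocyclisation of a C-vinyl azomethine ylide.

What stays the same in the 2-fluorophenyl member and the trimethylsilyl member is the working part: a chain of five atoms running C3, N2, C7, C1, C8. C3 is a methylene end, double-bonded to N2. N2 carries a methyl group and the formal plus charge. C7 carries the formal minus charge, and C1 and C8 make up the vinyl group on C7, with C8 as its methylene end.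

The two ends of the chain join: C3-C8 forms, and that is the one new bond. No bond breaks. As drawn, N2-C3 drops to a single bond, C1-C8 drops to a single bond, and C7-C1 rises to a double bond. Neither formal charge remains in the drawn products.

The one group that changes sits on C7: a benzene ring with fluorine on the carbon next to the point of attachment in the 2-fluorophenyl member, a silicon atom carrying three methyl groups in the trimethylsilyl member. C7 is the middle atom of the chain. It takes no part in C3-C8, and its bond to C1 changes order.

Each product is a five-membered ring of N2, C3, C8, C1 and C7, with the methyl group on N2 and the changed group on C7, now a ring carbon of the C7-C1 double bond.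

Two barriers that lie 1.0 kcal/mol or less apart count as too close to call; a barrier means, for both members, the height above the reactant at its lowest located minimum; the energies at both levels rest on the geometries optimised at B3LYP-D3(BJ)/def2-SVP; the barriers are told in electronic energy, in the gas phase.

The 2-fluorophenyl member comes to a barrier of 11.9 kcal/mol at B3LYP/def2-SVP, the trimethylsilyl member to one of 9.2 kcal/mol, a gap of 2.7 kcal/mol with the trimethylsilyl member as the lower.

At B3LYP-D3(BJ)/def2-SVP the barrier is 12.0 kcal/mol for the 2-fluorophenyl member and 9.2 kcal/mol for the trimethylsilyl member; between the two lies a gap of 2.8 kcal/mol, the trimethylsilyl member being the lower.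

Set against B3LYP/def2-SVP, B3LYP-D3(BJ)/def2-SVP moves the 2-fluorophenyl member's barrier by +0.1 kcal/mol and the trimethylsilyl member's by 0.0 kcal/mol; the gap, the trimethylsilyl member's barrier less the 2-fluorophenyl member's, goes from -2.7 kcal/mol to -2.8 kcal/mol: a move of 0.1 kcal/mol.

For the 123 pairs counted in this class, which 79 reactions make up, a single barrier moves by a median of 0.2 kcal/mol, the gap of a pair by a median of 0.1 kcal/mol, signs left aside; eight of ten gaps keep within 0.6 kcal/mol; 65 of the pairs have a gap that is called at B3LYP/def2-SVP: at B3LYP-D3(BJ)/def2-SVP the order is kept in 59 of these, turned round in none and too close to call in 6; the count holds this pair too.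

With a further pair of the class in view, the gap at B3LYP/def2-SVP stands for the gap at B3LYP-D3(BJ)/def2-SVP, give or take 0.6 kcal/mol in eight cases of ten; against a gap's 0.1 kcal/mol, a barrier's own median move is 0.2 kcal/mol: twice as much or more; how true either level is lies outside these numbers.

For this pair the gap's move is 0.1 kcal/mol: within the 0.6 kcal/mol of eight in ten; the trimethylsilyl member has the lower barrier at B3LYP/def2-SVP and at B3LYP-D3(BJ)/def2-SVP alike: the order holds.

How often such an estimate holds was counted on some computed cases of the class; for further cases it may hold less often.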